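How far off was a forecast made from the structures alone for this step?

Let us begin with what the forecaster could see, and what not. It saw the structures and the bonds that change, and it saw none of the numbers of the calculation. The reaction as drawn is `c1c(Cl)[c:1](cc2c1n(Cc1ccc(Cl)c(c1)Cl)c(N)n2)[Cl:7].C[S-:6]>>c1c2nc(n(Cc3ccc(Cl)c(Cl)c3)c2cc(Cl)[c:1]1[S:6]C)N.[Cl-:7]`. The change drawn is an attack of an anionic nucleophile at a halogen-bearing aromatic carbon. Reading the drawing, C1 carries Cl7, a neighbouring ring carbon carries a second chlorine, and S6 bears the negative charge. C1-S6 forms, and C1-Cl7 breaks.

The forecaster reasoned that the ring had no nitro or cyano type acceptor. It reasoned that activation could come only from the neighbouring chlorine and the fused imidazole. The forecaster argued that the pyrrole-type nitrogen and the amino group would work against negative charge on the ring. It concluded that a stable addition intermediate was unlikely, and it pictured a single displacement in which sulfur arrived as chloride left. The forecaster judged the thiolate to be a fairly weak carbon nucleophile in the gas phase. The anion should also have to give up weak contacts with hydrogens of the substrate to reach the ring carbon. Both points were expected to raise the barrier. The polarisable ring and its chlorines were expected to help by spreading charge. The forecaster inferred one figure for the barrier from these points. The leaving group should be well advanced on so poorly activated a ring, so the forecaster expected a clearly stretched carbon-chlorine bond. It reasoned that the bond to sulfur should be fairly tight because the ring carbon had to take on much of the incoming bond before chloride could depart.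

Now the calculation. A neural network potential named OrbMol v2 supplied both energies and geometries. For everything that comes next, the zero is the partners' complex, in gas-phase electronic energy. The calculation gives this step a barrier of 12.1 kcal/mol. The blind guess of 28.0 kcal/mol for the barrier ended up 15.9 kcal/mol too high. The two sides of the step differ by a reaction energy of -28.0 kcal/mol between the path's two minima, with the products still together as one complex. The start is one located arrangement of the partners, in one conformer, which need not be the lowest.

Next comes the saddle point itself. GFN2-xTB gave both the charges and the Wiberg bond orders. The substrate has taken up electron density at the transition state, and the methanethiolate has given up electron density at the saddle point. The two changing bonds show a bond order of 0.43 for C1-S6 in the transition state and a bond order of 0.89 for C1-Cl7.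

Now the lengths. For the forming bond, the optimised structures have C1-S6 at 1.77 Å at the end of the path and C1-S6 at 2.29 Å at the saddle point. The forecast of 2.15 Å for C1-S6 turned out 0.14 Å too short. For the breaking bond, they have C1-Cl7 of length 1.73 Å at the path's start and C1-Cl7 at 1.82 Å at the saddle. The guess of 2.15 Å for C1-Cl7 lay 0.33 Å too long. The potential imitates ωB97M-V with def2-TZVPD. To match DFT on steps of this kind, the energy of the saddle point was lowered by three tenths of a kcal/mol.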